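`C[C@@H:8]1[CH:9]=[C:2](C2CC2)[CH2:5][N:6]=[N:4]1>>C/[CH:8]=[CH:9]\[C:2](C1CC1)=[CH2:5].[N:6]#[N:4]`

`C[C@@H:8]1[CH:9]=[C:2](C(=O)C(F)(F)F)[CH2:5][N:6]=[N:4]1>>C/[CH:8]=[CH:9]\[C:2](C(=O)C(F)(F)F)=[CH2:5].[N:6]#[N:4]`

The two reactions drawn here belong to one class: read from left to right, each is a retro-Diels-Alder loss of dinitrogen from a 3,6-dihydropyridazine to a diene.

The single change between the two structures is the group on C2: a cyclopropyl ring in the cyclopropyl member, a trifluoroacetyl group in the trifluoroacetyl member. The rest of the drawing is identical. Each reactant is a six-membered ring with two adjacent nitrogen atoms joined by a double bond, and a carbon-carbon double bond on the opposite side of the ring. Walking round it, N4 is bonded to C8, a stereocentre carrying a methyl group; C8 is bonded to C9; C9 is double-bonded to C2; C2 is bonded to the methylene carbon C5; C5 is bonded to N6, and N6 is double-bonded to N4. In both members, two ring bonds break, C8-N4 and C5-N6. The carbons then rearrange their double bonds: C8-C9 rises to a double bond, C2-C5 rises to a double bond, and C9-C2 drops to a single bond; between the nitrogens, N4-N6 rises to a triple bond. The changed group sits on C2, which keeps all three of its neighbours. C2 stands next to C5, a carbon that loses its bond to N6, and two atoms along from C8, which loses its bond to N4. The products are dinitrogen, from N6 and N4, and an open-chain diene with the changed group still on C2 and C5 as its methylene end.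

Two barriers that lie 1.0 kcal/mol or less apart count as too close to call; one set of geometries, from B3LYP-D3(BJ)/def2-SVP, serves both kinds of energy, and the harmonic frequencies come from there too; the level B3LYP-D3(BJ)/def2-SVP and the gas phase apply to every barrier here; a barrier means, for both members, the height above the reactant at its lowest located minimum; the zero-point-corrected energy is the electronic energy plus the zero-point energy of the harmonic vibrations.

The cyclopropyl member's barrier stands at 14.3 kcal/mol and the trifluoroacetyl member's at 12.0 kcal/mol in electronic energy, a gap of 2.3 kcal/mol with the trifluoroacetyl member as the lower.

The cyclopropyl member comes to a barrier of 12.5 kcal/mol in the zero-point-corrected energy, the trifluoroacetyl member to one of 10.2 kcal/mol, a gap of 2.3 kcal/mol with the trifluoroacetyl member as the lower.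

Going from electronic energy to the zero-point-corrected energy, the barrier of the cyclopropyl member moves by -1.8 kcal/mol, that of the trifluoroacetyl member by -1.8 kcal/mol; the gap, the trifluoroacetyl member's barrier less the cyclopropyl member's, stays at -2.3 kcal/mol: unchanged to the tenth.

Among 315 counted pairs that 253 reactions of the class form, barriers move by 1.8 kcal/mol in the median, gaps by 0.1 kcal/mol, each taken without its sign; in eight of ten pairs the gap moves by 0.3 kcal/mol at most; counted over the 144 pairs whose gap is called in electronic energy: the same order in the zero-point-corrected energy in 131, the other order in none, too close to call in 13; the count takes in this pair too.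

For a further pair of this class, the gap in the zero-point-corrected energy is usually found within 0.3 kcal/mol of the gap in electronic energy; against a gap's 0.1 kcal/mol, a barrier's own median move is 1.8 kcal/mol: twice as much or more; what is counted is what the change of the kind of energy does to a pair's gap, not the error of the harmonic treatment.

The gap of this pair moves by 0.0 kcal/mol, which lies within the 0.3 kcal/mol that covers eight cases of ten; the pair's order holds: the trifluoroacetyl member has the lower barrier in electronic energy and in the zero-point-corrected energy.

How often such an estimate holds was counted on some computed cases of the class; for further cases it may hold less often.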